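`CC(C)(C)/[CH:3]=[CH:1]/[CH:9]=[CH2:8].FC(F)[CH:7]=[O:2]`

Let us draw the ring of six reacting atoms on the board: C3, C1, C9 and C8 from the one molecule, C7 and O2 from the other, as in `CC(C)(C)/[CH:3]=[CH:1]/[CH:9]=[CH2:8].FC(F)[CH:7]=[O:2]>>CC(C)(C)[C@H:3]1[CH:1]=[CH:9][CH2:8][C@H:7](C(F)F)[O:2]1`. The step drawn here, read from left to right, is a hetero-Diels-Alder reaction of a diene with a heterodienophile. C8-C7 forms and C3-O2 forms, and these two new bonds close the ring. C9-C1 rises to a double bond, C8-C9 and C1-C3 each drop to a single bond, and C7-O2 drops to a single bond as well. The transition state we are looking at is the exo one, with the difluoromethyl group as the reference group. How high is its barrier, and which number do we mean when we say "the barrier"? Does the figure stay put as we move from one kind of energy to the next?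

Let us fix our convention: energies are given in electronic energy at ωB97M-V/def2-TZVP//B3LYP-D3(BJ)/def2-SVP in the gas phase and a barrier is counted from the separated molecules, unless something else is named. For this saddle point, the calculation gives a 16.2 kcal/mol barrier in electronic energy above the separated molecules at ωB97M-V/def2-TZVP//B3LYP-D3(BJ)/def2-SVP in the gas phase. With zero-point energy included, the board shows an 18.4 kcal/mol barrier in electronic energy with zero-point energy above the separated molecules at ωB97M-V/def2-TZVP//B3LYP-D3(BJ)/def2-SVP in the gas phase. Next comes enthalpy, and there we write a 17.3 kcal/mol barrier in enthalpy above the separated molecules at ωB97M-V/def2-TZVP//B3LYP-D3(BJ)/def2-SVP in the gas phase.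

The free energy of activation is the difference in free energy between the transition state and the reactants in their chosen standard state, the quantity that goes into a rate constant. We begin with the harmonic treatment, where we read a 32.3 kcal/mol barrier in free energy (harmonic, 1 atm) above the separated molecules at ωB97M-V/def2-TZVP//B3LYP-D3(BJ)/def2-SVP in the gas phase. Seen as a shift, going from electronic energy to free energy (harmonic, 1 atm) at B3LYP-D3(BJ)/def2-SVP in the gas phase raises the barrier, counted from the separated molecules, by 16.1 kcal/mol. Now we take the low modes after Grimme, and the figure becomes a 32.8 kcal/mol barrier in free energy (low modes after Grimme, 1 atm) above the separated molecules at ωB97M-V/def2-TZVP//B3LYP-D3(BJ)/def2-SVP in the gas phase. Then we turn to the standard state, and the harmonic treatment brings us to a 30.4 kcal/mol barrier in free energy (harmonic, 1 M) above the separated molecules at ωB97M-V/def2-TZVP//B3LYP-D3(BJ)/def2-SVP in the gas phase. With the low modes after Grimme at that same standard state, we write a 30.9 kcal/mol barrier in free energy (low modes after Grimme, 1 M) above the separated molecules at ωB97M-V/def2-TZVP//B3LYP-D3(BJ)/def2-SVP in the gas phase.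

Where does the step lead? It ends at `CC(C)(C)[C@H]1C=CC[C@H](C(F)F)O1`. The calculation finds a reaction energy of -29.6 kcal/mol in electronic energy between the minima at the two ends of the path at B3LYP-D3(BJ)/def2-SVP in the gas phase. The step has a reaction energy of -31.3 kcal/mol in electronic energy between the minima at the two ends of the path at ωB97M-V/def2-TZVP//B3LYP-D3(BJ)/def2-SVP in the gas phase.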